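I read the drawing before anything else. The step in front of me is `CC(C)[C@H:3](C(F)F)[C:9](=O)[CH:2]=[N+:1]=[N-:6]>>CC(C)[C@H:3](C(F)F)[CH:2]=[C:9]=O.[N:1]#[N:6]`. C3 carries an isopropyl group, a difluoromethyl group and one hydrogen. C3 is bonded to C9, the carbonyl carbon. C9 is bonded to C2, and C2 carries one hydrogen and the diazo unit of N1 and N6.

On the right, C3 is bonded to C2, and C9 keeps its oxygen. So C3-C2 forms, while C3-C9 and C2-N1 break. C9-C2 rises to a double bond. N1-N6 ends as the triple bond of the nitrogen molecule.

As drawn, from left to right, this step is a Wolff rearrangement.

I take the saddle point and the minima on both sides as optimised at B3LYP-D3(BJ)/def2-SVP in the gas phase. Every other level is a single point on those geometries. Two questions are open. How high is this saddle point? How far does that number differ from level to level?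

I fix my convention now: energies are given in electronic energy at B3LYP-D3(BJ)/def2-SVP in the gas phase, unless something else is named, and a barrier is counted from the reactant at its lowest located minimum.

I begin with the shifts, one at a time.

Set against B3LYP-D3(BJ)/def2-SVP, B3LYP/6-31G(d)//B3LYP-D3(BJ)/def2-SVP lowers the barrier, counted from the reactant at its lowest located minimum, by 3.6 kcal/mol, both in electronic energy in the gas phase.

Now I turn to the next shift.

Set against B3LYP-D3(BJ)/def2-SVP, B3LYP-D3(BJ)/def2-TZVP//B3LYP-D3(BJ)/def2-SVP lowers the barrier, counted from the reactant at its lowest located minimum, by 5.2 kcal/mol, both in electronic energy in the gas phase.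

My third shift comes now.

Set against B3LYP-D3(BJ)/def2-SVP, M06-2X/def2-TZVP//B3LYP-D3(BJ)/def2-SVP lowers the barrier, counted from the reactant at its lowest located minimum, by 6.0 kcal/mol, both in electronic energy in the gas phase.

Now I want the barriers themselves, in the same order. This step carries a barrier of 43.7 kcal/mol in electronic energy above the reactant at its lowest located minimum at B3LYP-D3(BJ)/def2-SVP in the gas phase. The next entry for the same saddle point is a barrier of 40.2 kcal/mol in electronic energy above the reactant at its lowest located minimum at B3LYP/6-31G(d)//B3LYP-D3(BJ)/def2-SVP in the gas phase. After that I have a barrier of 38.5 kcal/mol in electronic energy above the reactant at its lowest located minimum at B3LYP-D3(BJ)/def2-TZVP//B3LYP-D3(BJ)/def2-SVP in the gas phase. My fourth number is a barrier of 37.8 kcal/mol in electronic energy above the reactant at its lowest located minimum at M06-2X/def2-TZVP//B3LYP-D3(BJ)/def2-SVP in the gas phase.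

One question is left: where do the two sides of the step stand against each other? I go through the levels once more. I start with a reaction energy in electronic energy between the separate, relaxed molecules of the two sides at B3LYP-D3(BJ)/def2-SVP in the gas phase that comes to -21.6 kcal/mol. The next entry is a reaction energy in electronic energy between the separate, relaxed molecules of the two sides at B3LYP/6-31G(d)//B3LYP-D3(BJ)/def2-SVP in the gas phase that comes to -26.3 kcal/mol. Then I have a reaction energy in electronic energy between the separate, relaxed molecules of the two sides at B3LYP-D3(BJ)/def2-TZVP//B3LYP-D3(BJ)/def2-SVP in the gas phase that comes to -27.7 kcal/mol. I end on a reaction energy in electronic energy between the separate, relaxed molecules of the two sides at M06-2X/def2-TZVP//B3LYP-D3(BJ)/def2-SVP in the gas phase that comes to -31.7 kcal/mol.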